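Which groups sit on or next to the reacting atoms of this molecule? The step as drawn is `C[C-:3]=[N+:7]=[C:9](N)[CH:6](C)[CH2:2]C>>C/[C:3](=[N:7]/[C:9](N)=[CH:6]\C)[CH2:2]C`.

In this step a carbon-carbon bond forms, a carbon-carbon bond breaks, a carbon-carbon single bond becomes a double bond and a carbon-nitrogen double bond becomes a single bond; the steps of its class, steps that start from one molecule, taken from a public data set and computed anew, all share this pattern of bonds between the same elements. The sorting looks at the changing bonds and at which of them share an atom, at nothing beyond in the molecule; the members hold up to 9 non-hydrogen atoms.

What does the reactant carry at each reacting atom? C3, N7 and C9 form an open chain of three atoms linked by two double bonds. C3 at one end of that chain bears a methyl group and the formal negative charge, and N7 in the middle bears the formal positive charge. C9 at the other end bears an amino group and is bonded to C6. C6 holds one hydrogen and a methyl group, and it is joined to C2, a methylene carbon with a methyl group of its own.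

Which bonds change between these atoms? C2-C6 breaks and C2-C3 forms. C9-C6 rises to a double bond, and C9-N7 drops to a single bond.

What is new in the product? The product is neutral: the formal charges on C3 and N7 are gone, and C3 now bears an ethyl group beside its methyl group.

Electronic energies in the gas phase, barriers from the minimum at the reactant end of the path; both levels on geometries from B3LYP-D3(BJ)/def2-SVP.

From M06-2X/def2-TZVP to ωB97M-V/def2-TZVP this step's barrier goes from 60.4 kcal/mol to 59.4 kcal/mol: by -1.0 kcal/mol. That move has a median of -1.1 kcal/mol in its class (38 steps computed alike) and runs from -2.1 kcal/mol to -0.3 kcal/mol in eight of ten: this step lies inside that span. Add the class's median to a barrier at M06-2X/def2-TZVP: in eight of ten or more of these steps the sum lay within 1.0 kcal/mol of the barrier at ωB97M-V/def2-TZVP; on a next step of the class allow for as much. If nothing is added, this step's barrier at M06-2X/def2-TZVP is 1.0 kcal/mol off the one at ωB97M-V/def2-TZVP; adding the median gives 59.3 kcal/mol and leaves 0.1 kcal/mol: within the allowance. This step is one of the 38 steps counted.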